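`CC(C)/[CH:3]=[CH:9]/[CH2:1][S@:2](C)=[O:6]`

Start with the reactant's carbon chain. C3 carries an isopropyl group and a hydrogen and is joined by a double bond to C9. C9 in turn is joined to the methylene carbon C1, and C1 is bonded to S2. S2 bears a methyl group and the oxygen O6. The reaction as drawn runs `CC(C)/[CH:3]=[CH:9]/[CH2:1][S@:2](C)=[O:6]>>CC(C)[C@@H:3]([CH:9]=[CH2:1])[O:6][S:2]C`.

On the product side O6 stands on C3, which keeps its isopropyl group and its hydrogen and now also bears a vinyl group made up of C9 and C1. S2 keeps its methyl group and stays bonded to O6. The reactant is an open chain with no ring, and so is the product. S2 is a stereocentre in the reactant and C3 is one on the product side, as the drawn structures mark.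

Two drawn bonds mark the step: C3-O6 forms and C1-S2 breaks. Along the chain, C9-C1 rises to a double bond and C3-C9 drops to a single bond. S2-O6 drops to a single bond. The atoms C3, C9, C1, S2 and O6 are the five that carry these changes.

As drawn, from left to right, this step is a [2,3]-sigmatropic rearrangement of an allylic sulfoxide or selenoxide (the Mislow-Evans type).

Energies and bond orders need a convention before the path can be followed. The level is B3LYP-D3(BJ)/def2-SVP in the gas phase and the energies are given in electronic energy, unless something else is named; a barrier is counted from the minimum at the reactant end of the path. Bond orders are Wiberg bond orders in the IAO basis.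

What are the lengths of C3-O6 and C1-S2 close to the start of the stretch in which they change? 2% into the stretch of the path in which the bonds change, the electronic energy at B3LYP-D3(BJ)/def2-SVP in the gas phase stands at 3.2 kcal/mol above the minimum at the reactant end of the path; C3-O6 is 2.84 Å long (bond order 0.03), C1-S2 is 1.97 Å long (0.74).

Where does the transition state lie? The transition state lies at 61% of the stretch of the path in which the bonds change.

How far have the bond changes come there? Judged by how far the bond changes have come at the transition state, 45% on average (under 40% early, over 60% late), the transition state is central; the per cent of the stretch says where it lies on the way, which is another measure.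

How high is that saddle point? The calculation gives a barrier of 11.3 kcal/mol in electronic energy above the minimum at the reactant end of the path at B3LYP-D3(BJ)/def2-SVP in the gas phase. Beside it stands a barrier of 24.6 kcal/mol in electronic energy above the minimum at the reactant end of the path at ωB97M-V/def2-TZVP//B3LYP-D3(BJ)/def2-SVP in the gas phase.

The path has a single stage. The bonds to read once more are C3-O6 and C1-S2. 76% into the stretch of the path in which the bonds change, the electronic energy at B3LYP-D3(BJ)/def2-SVP in the gas phase stands at 9.4 kcal/mol above the minimum at the reactant end of the path; C3-O6 is 1.88 Å long (bond order 0.54), C1-S2 is 2.65 Å long (0.19). At 76% of that stretch the path is not yet at its end: the energy there lies 20.3 kcal/mol above the minimum at the product end of the path. The step shows a reaction energy in electronic energy between the minima at the two ends of the path at B3LYP-D3(BJ)/def2-SVP in the gas phase that comes to -10.9 kcal/mol. The def2-SVP basis is too small for the bonds of oxidised sulfur. B3LYP-D3(BJ)/def2-SVP puts this step's reaction energy too low: on the same geometries ωB97M-V/def2-TZVP gives -0.6 kcal/mol. In solution an allylic sulfoxide is as a rule more stable than its sulfenate, so that rearrangement usually runs slightly uphill.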